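`CN(C)c1ccc([C@@H:3]2[CH:6]=[CH:9][CH2:5]2)cc1>>CN(C)c1ccc(/[CH:3]=[CH:6]/[CH:9]=[CH2:5])cc1`

`Fc1c(F)c(F)c([C@@H:3]2[CH:6]=[CH:9][CH2:5]2)c(F)c1F>>Fc1c(F)c(F)c(/[CH:3]=[CH:6]/[CH:9]=[CH2:5])c(F)c1F`

The two reactions drawn here belong to one class: read from left to right, each is an electrocyclic ring opening of a cyclobutene.

The single change between the two structures is the aryl group on C3. In the 4-(dimethylamino)phenyl member it is a phenyl ring carrying a dimethylamino group at the position opposite its bond to C3; in the pentafluorophenyl member it is a phenyl ring with a fluorine atom on each of its five remaining carbons. Each reactant is a cyclobutene, a four-membered carbon ring running C3, C6, C9, C5 and back to C3. C6 and C9 are the alkene carbons, joined by the ring's double bond; C5 is a methylene carbon; C3 is a saturated ring carbon bearing one hydrogen and the aryl group. In both members C3-C5 breaks and the ring opens, and no bond forms between atoms that were unbonded. In the same step C3-C6 rises to a double bond, C9-C5 rises to a double bond, and C6-C9 drops to a single bond. The varied group stands directly on a reacting atom: C3 is one end of the breaking bond. Each product is an open-chain butadiene, with the aryl group on C3 at one end of the four-carbon chain and the methylene carbon C5 at the other, and with the C3-C6 double bond drawn trans.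

The zero of both barriers is the reactant at its lowest located minimum; no lower barrier is named where the two lie within 1.0 kcal/mol; the numbers compared are electronic energies in the gas phase; one set of geometries, from B3LYP-D3(BJ)/def2-SVP, serves both levels.

The 4-(dimethylamino)phenyl member comes to a barrier of 25.6 kcal/mol at B3LYP/def2-SVP, the pentafluorophenyl member to one of 28.1 kcal/mol: the 4-(dimethylamino)phenyl member has the lower barrier, by 2.5 kcal/mol.

The 4-(dimethylamino)phenyl member's barrier stands at 25.7 kcal/mol and the pentafluorophenyl member's at 28.2 kcal/mol at B3LYP-D3(BJ)/def2-SVP: the two lie 2.5 kcal/mol apart, and the 4-(dimethylamino)phenyl member has the lower barrier.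

The change from B3LYP/def2-SVP to B3LYP-D3(BJ)/def2-SVP moves the 4-(dimethylamino)phenyl member's barrier by +0.1 kcal/mol and the pentafluorophenyl member's by +0.1 kcal/mol: taken as the pentafluorophenyl member's barrier less the 4-(dimethylamino)phenyl member's, the gap is +2.5 kcal/mol before the change and after, the same to the tenth.

Across 177 counted pairs of 120 reactions in this class, 0.7 kcal/mol is the median size of a barrier's move and 0.1 kcal/mol that of a gap's; eight of ten gaps move by 0.8 kcal/mol or less; the order that is called at B3LYP/def2-SVP, in 113 pairs, stands at B3LYP-D3(BJ)/def2-SVP in 107, is turned round in none and is too close to call in 6; this pair is among those counted.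

Turning to a further pair of the class, the estimate of the gap at B3LYP-D3(BJ)/def2-SVP is the gap at B3LYP/def2-SVP, to within 0.8 kcal/mol in eight cases of ten; a single barrier is another matter: its median move, 0.7 kcal/mol, is at least twice the gap's, 0.1 kcal/mol; these numbers leave aside how near either level comes to the truth.

The gap of this pair moves by 0.0 kcal/mol, which lies within the 0.8 kcal/mol that covers eight cases of ten; the order of the two holds, with the 4-(dimethylamino)phenyl member the lower at B3LYP/def2-SVP as at B3LYP-D3(BJ)/def2-SVP.

How often such an estimate holds was counted on some computed cases of the class; for further cases it may hold less often.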